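At one end of the chain in this reaction stands a methyl group, at the other a vinyl group, and an aryl ring sits on the chain between them: `FC(F)(F)c1cccc(/[C:10]([CH:3]=[CH2:1])=[CH:9]/[CH:5]=[CH:11]\[CH3:7])c1>>FC(F)(F)c1cccc([C:10](=[CH:3]/[CH3:1])/[CH:9]=[CH:5]\[CH:11]=[CH2:7])c1`. The step drawn here, read from left to right, is a [1,7]-sigmatropic hydrogen shift.

What is the reactant? The reactant, `[CH2:1]=[CH:3]/[C:10](=[CH:9]\[CH:5]=[CH:11]/[CH3:7])c1cccc(C(F)(F)F)c1`, is an open-chain triene with seven chain carbons, in the order C1, C3, C10, C9, C5, C11, C7. Its double bonds lie between C1 and C3, between C10 and C9, and between C5 and C11.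

What sits at the reacting atoms? C7 is the methyl carbon, bonded to C11, and H7 is one of its three hydrogens. C1 is the methylene end of the vinyl group, with two hydrogens, bonded to C3. C10 is the one chain carbon that bears no hydrogen: it carries the aryl ring, a benzene ring with a trifluoromethyl group meta to the chain. As drawn, C7 and C9 stand cis across the double bond between C5 and C11, and C3 and C5 stand cis across the double bond between C10 and C9.

Which bonds change? The H7-C7 bond breaks, and a new H7-C1 bond forms. In the same step, C7-C11, C5-C9 and C10-C3 each rise to a double bond, while C11-C5, C9-C10 and C3-C1 each drop to a single bond.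

What is new in the product? In `[CH2:7]=[CH:11]/[CH:5]=[CH:9]\[C:10](=[CH:3]/[CH3:1])c1cccc(C(F)(F)F)c1`, C1 is a methyl carbon on C3, C7 is a methylene end on C11, and the aryl-bearing C10 has its double bond to C3.

Electronic energies in the gas phase, barriers from the reactant at its lowest located minimum; both levels on geometries from B3LYP-D3(BJ)/def2-SVP. This step's barrier reads 23.7 kcal/mol at B3LYP/def2-SVP and 21.8 kcal/mol at B3LYP-D3(BJ)/def2-SVP, a move by -1.9 kcal/mol. That move has a median of -2.3 kcal/mol in its class (151 steps computed alike) and runs from -5.0 kcal/mol to -0.9 kcal/mol in eight of ten: this step lies inside that span. For a next step of this class computed alike: add the class's median to the barrier at B3LYP/def2-SVP and allow for 2.7 kcal/mol: so near the sum came to the barrier at B3LYP-D3(BJ)/def2-SVP in eight of ten or more of these steps. This step's own sum, 21.4 kcal/mol, misses its barrier at B3LYP-D3(BJ)/def2-SVP by 0.4 kcal/mol: within the allowance.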